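`CCOC[C:7]#[CH:6].C[BH:5]C`

Let me read the drawing. The alkyne has C6 at its terminal end, with one hydrogen on it. C7 is the internal carbon. C7 bears a methylene group, that methylene carries the ether oxygen, and the oxygen carries an ethyl group. The oxygen sits two bonds from C7, off the reacting atoms. The borane has B5 with two methyl groups and H5.

I write the step down: `CCOC[C:7]#[CH:6].C[BH:5]C>>CCOC/[CH:7]=[CH:6]/[B:5](C)C`. The step drawn here, read from left to right, is a hydroboration of an alkyne by a free monomeric borane, boron and hydrogen adding to one side over four centres.

I count the changes. C6-B5 forms. C7-H5 forms. B5-H5 breaks. That makes two bonds made and one lost, and I keep those three in view.

Now the expectations from the structures. The empty orbital on boron should engage the pi system first. The forecaster reasoned that C6-B5 would develop well before C7-H5. It expected B5-H5 to stretch and C7-H5 to form only after boron had built up a three-centre contact with both alkyne carbons. The forecaster argued that the transition state would be early, because the leading bond would cost little energy to begin and because the product would lie well downhill. The forecaster pictured H5 only beginning its migration at that transition state. The forecaster expected a single transition state and no intermediate. It concluded that the path would run in one stage. The forecaster pictured the complex of the borane and the alkyne as already somewhat stabilised. It reasoned from that complex to a figure for the barrier.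

I walk the path now. Energies are given in electronic energy at B3LYP-D3(BJ)/def2-SVP in the gas phase, unless something else is named, and a barrier is counted from the complex of the two partners. By bond order is meant the Wiberg bond order in the IAO basis, by charge the IAO charge.

I start with the distance from B5 to C6. 2% into the stretch of the path in which the bonds change, the electronic energy at B3LYP-D3(BJ)/def2-SVP in the gas phase stands at 2.8 kcal/mol above the complex of the two partners; C6-B5 is 2.31 Å long (bond order 0.18), C7-H5 is 2.42 Å long (0.00), B5-H5 is 1.21 Å long (0.94).

Where does the transition state lie? The transition state comes at 29% of the stretch of the path in which the bonds change. The blind forecast that the transition state would be early holds: judged by how far the bond changes have come at the transition state, 24% on average (under 40% early, over 60% late), the transition state is early; the per cent of the stretch says where it lies on the way, which is another measure.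

I compare the bonds at that saddle point. At the transition state, C7-H5 is less advanced than C6-B5, and C6-B5 is further along than B5-H5 at the transition state.

Do C6-B5 and C7-H5 change together or one after the other? The blind forecast that C6-B5 would change before C7-H5 along the path holds: along the path C6-B5 changes before C7-H5.

I put all three bonds side by side. C6-B5 reaches half of its change at 31% of the stretch of the path in which the bonds change, C7-H5 reaches half of its change at 47% of that stretch, and B5-H5 reaches half of its change at 44% of that stretch.

How many stages are there? The blind forecast that the path would run in one stage holds: the path has a single stage.

How high is the climb? The calculation shows a barrier in electronic energy above the complex of the two partners at ωB97M-V/def2-TZVP//B3LYP-D3(BJ)/def2-SVP in the gas phase that comes to 5.2 kcal/mol. Beside it stands a barrier in electronic energy above the complex of the two partners at B3LYP-D3(BJ)/def2-SVP in the gas phase that comes to 5.2 kcal/mol. The blind forecast of 11.0 kcal/mol for the barrier in electronic energy above the complex of the two partners at B3LYP-D3(BJ)/def2-SVP in the gas phase was 5.8 kcal/mol too high.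

Now I turn to H5, between B5 and C7. 98% into the stretch of the path in which the bonds change, the electronic energy at B3LYP-D3(BJ)/def2-SVP in the gas phase stands at 31.6 kcal/mol below the complex of the two partners; C6-B5 is 1.57 Å long (bond order 0.98), C7-H5 is 1.11 Å long (0.89), B5-H5 is 2.13 Å long (0.04). At 98% of that stretch the path is not yet at its end: the energy there lies 17.9 kcal/mol above the minimum at the product end of the path. The calculation finds a -49.5 kcal/mol reaction energy in electronic energy between the minima at the two ends of the path at B3LYP-D3(BJ)/def2-SVP in the gas phase.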